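Which of the two ways of joining `C1=CCC(c2ccccc2)=C1` to `C#CC#N`, ortho or meta, has the lower barrier?

The answer starts from the structures. In `c1ccc([C:1]2=[CH:7][CH:6]=[CH:9]C2)cc1` the phenyl group sits on C1, one end of the diene that runs C1, C7, C6, C9, while C9 at the other end carries only hydrogen. A ring methylene links C1 and C9, closing a ring of five carbons. In `N#C[C:5]#[CH:2]` the cyano group sits on C5, and C2 at the other end of the triple bond carries hydrogen. Each end of the diene can meet either alkyne carbon, so two paths open.

On the ortho path, drawn as `c1ccc([C:1]2=[CH:7][CH:6]=[CH:9]C2)cc1.N#C[C:5]#[CH:2]>>N#C[C:5]1=[CH:2][C@@H:9]2C[C@@:1]1(c1ccccc1)[CH:7]=[CH:6]2`, C9-C2 forms and C1-C5 forms, and the product `N#CC1=C[C@H]2C=C[C@]1(c1ccccc1)C2` has the cyano-bearing carbon bonded to the phenyl-bearing carbon. On the meta path, drawn as `c1ccc([C:1]2=[CH:7][CH:6]=[CH:9]C2)cc1.N#C[C:5]#[CH:2]>>N#C[C:5]1=[CH:2][C@@:1]2(c3ccccc3)C[C@@H:9]1[CH:6]=[CH:7]2`, C9-C5 forms and C1-C2 forms, and in the product `N#C[C:5]1=[CH:2][C@:1]2(c3ccccc3)[CH:7]=[CH:6][C@H:9]1C2` the cyano-bearing carbon is bonded to C9. Two bonds form on each path. On both paths C6-C7 rises to a double bond, C2-C5 drops from a triple to a double bond, and C9-C6 and C7-C1 each drop to a single bond. Both products hold the same bicyclic frame, with the methylene carbon as the one-atom bridge.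

The forecaster reasoned that the phenyl group on C1 would act as a donor and would place the larger lobe of the occupied orbital on C9. The forecaster reasoned that the cyano group would pull the empty orbital of the alkyne toward C2. It expected that C9-C2 would be the leading bond and that C1-C5 would close later. The forecaster judged that contact between the phenyl and cyano groups would be felt only weakly because C1-C5 would still be long at the saddle point. It reasoned that the meta path would suffer a mismatch at both forming bonds. The forecaster expected that the ortho path would have the lower barrier.

For the energies, here the level is ωB97M-V/def2-TZVP//B3LYP-D3(BJ)/def2-SVP in the gas phase, energies are told in electronic energy and a barrier is measured from the separated molecules, save where something else is named. The blind forecast that the ortho path would have the lower barrier does not hold: the barrier in electronic energy above the separated molecules at ωB97M-V/def2-TZVP//B3LYP-D3(BJ)/def2-SVP in the gas phase on the ortho path, 15.1 kcal/mol, and that on the meta path, 15.0 kcal/mol, are about the same. Set side by side, the barrier in electronic energy above the separated molecules at ωB97M-V/def2-TZVP//B3LYP-D3(BJ)/def2-SVP in the gas phase of the meta path and that of the ortho path lie 0.1 kcal/mol apart, which counts as about the same. The meta path and the ortho path lie too close to name a winner.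

Turning from the barriers to the products, the reaction energy in electronic energy between the separate, relaxed molecules of the two sides at ωB97M-V/def2-TZVP//B3LYP-D3(BJ)/def2-SVP in the gas phase on the ortho path, -37.7 kcal/mol, and that on the meta path, -37.7 kcal/mol, are about the same.

The next question is how the two transition states are built. Each transition state has a ring of six atoms: C1, C7, C6 and C9 of the diene with C5 and C2 of the alkyne. For the comparison of the bonds and atoms, by bond order is meant the Wiberg bond order in the IAO basis, by charge the IAO charge, at B3LYP-D3(BJ)/def2-SVP. As to the place of the saddle points on the path, the transition state is early in both paths. The features shared by the two saddle points deserve one sentence. The two paths are about the same in the mean share of their change in bond order that the two forming bonds have made, the charge on C9 and the charge on C1, all at the transition state.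

The contrast lies in how evenly the two forming bonds have advanced at each saddle point. On that evenness, the synchronicity at the meta transition state, 0.87, is larger than that at the ortho transition state, 0.48. Between the forming bonds of the ortho path, C9-C2 is further along than C1-C5 at the ortho transition state.

The alkyne carbons C2 and C5 come next. The ortho transition state has a charge of -0.14 e on C2 at the ortho transition state and a charge of -0.11 e on C5. The meta transition state has a charge of -0.15 e on C2 at the meta transition state and a charge of -0.10 e on C5.

One further pair of barrier values completes the comparison. The barrier in electronic energy above the separated molecules at B3LYP-D3(BJ)/def2-SVP in the gas phase on the meta path, 11.4 kcal/mol, is higher than that on the ortho path, 7.6 kcal/mol.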